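`C/[CH:6]=[N+:2]1/CCC(=O)[N-:1]1.C[N:5]=[CH2:7]`

Notes to self, so I can reread this cold. Two bonds form, C6-C7 and N1-N5, and no bond breaks in the drawing. The whole change as drawn: `C/[CH:6]=[N+:2]1/CCC(=O)[N-:1]1.C[N:5]=[CH2:7]>>C[C@@H:6]1[N:2]2CCC(=O)[N:1]2[N:5](C)[CH2:7]1`. C6-N2 drops to a single bond. C7-N5 drops to a single bond as well.

The step drawn here, read from left to right, is a 1,3-dipolar cycloaddition of an azomethine imine to an imine. This way round is one of two ways in which these two partners could add; calculation alone does not settle which way such partners take in an experiment.

Now the partners, one at a time. One partner is `C/[CH:6]=[N+:2]1/CCC(=O)[N-:1]1`: a five-membered ring made of N1, N2, two methylene carbons and a carbonyl carbon. N2 carries the formal positive charge. N1, bonded to the carbonyl carbon, carries the formal negative charge. Outside the ring, N2 is double-bonded to C6, and C6 bears a methyl group and one hydrogen. The other partner is `C[N:5]=[CH2:7]`, an imine: N5 carries a methyl group and is double-bonded to C7, a methylene end. The drawn result is `C[C@@H:6]1[N:2]2CCC(=O)[N:1]2[N:5](C)[CH2:7]1`. N1 and N2 stay bonded to each other, and the chain N1, N5, C7, C6, N2 closes a new ring on that bond. The product has two five-membered rings that share one bond. The transition state on this path is endo.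

Conventions for these notes: energies are given in electronic energy at B3LYP-D3(BJ)/def2-SVP in the gas phase and a barrier is counted from the complex of the two partners, unless something else is named. One more: bond orders are Wiberg bond orders in the IAO basis.

The atoms to watch are C6 with C7 and N1 with N5: 1% of the way along the stretch of the path in which the bonds change, the electronic energy at B3LYP-D3(BJ)/def2-SVP in the gas phase lies 9.9 kcal/mol above the complex of the two partners; C6-C7 measures 2.55 Å (bond order 0.06), N1-N5 measures 2.73 Å (0.04).

Where does the transition state lie? The transition state comes at 40% of the stretch of the path in which the bonds change. The two forming bonds have made 43% of their change in bond order at the transition state, on average: by that measure (under 40% early, over 60% late) it is central; where it lies on the way, in per cent of the stretch, is another measure.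

Which of the two new bonds has come further at the transition state? At the transition state, N1-N5 is less advanced than C6-C7. And how do C6-C7 and N1-N5 stand at that point? 40% of the way along the stretch of the path in which the bonds change, the electronic energy at B3LYP-D3(BJ)/def2-SVP in the gas phase lies 26.2 kcal/mol above the complex of the two partners; C6-C7 measures 1.85 Å (bond order 0.58), N1-N5 measures 2.43 Å (0.26). In the calculation, the step has a barrier that comes to 26.2 kcal/mol above the complex of the two partners, in electronic energy at B3LYP-D3(BJ)/def2-SVP in the gas phase. Beside it stands a barrier that comes to 30.8 kcal/mol above the complex of the two partners, in electronic energy at ωB97M-V/def2-TZVP//B3LYP-D3(BJ)/def2-SVP in the gas phase.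

Do C6-C7 and N1-N5 change together or one after the other? Along the path C6-C7 changes before N1-N5. C6-C7 reaches half of its change at 36% of the stretch of the path in which the bonds change, and N1-N5 reaches half of its change at 64% of that stretch. The path has a single stage.

Once more C6-C7 and N1-N5: 100% of the way along the stretch of the path in which the bonds change, the electronic energy at B3LYP-D3(BJ)/def2-SVP in the gas phase lies 8.9 kcal/mol above the complex of the two partners; C6-C7 measures 1.54 Å (bond order 0.97), N1-N5 measures 1.52 Å (0.90).

The point at 100% of that stretch is not the path's end: its energy stands 9.9 kcal/mol above the minimum at the product end of the path. Over the step as drawn, the calculation finds a reaction energy of -1.0 kcal/mol between the minima at the two ends of the path, in electronic energy at B3LYP-D3(BJ)/def2-SVP in the gas phase.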